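The bonds to be made and broken carry the atom labels of `C[CH:4]=[CH2:9].[H]/N=[CH:6]\[NH2:2]>>C[CH2:4][CH3:9].N=[C:6]=[NH:2]`. The steps classed with this one are steps that start from two molecules, taken from a public data set and computed anew; they share one pattern of bonds with it: two carbon-hydrogen bonds form, a carbon-hydrogen bond breaks, a hydrogen-nitrogen bond breaks, a carbon-nitrogen single bond becomes a double bond and a carbon-carbon double bond becomes a single bond. For the class it counts which bonds change and which of them share an atom, nothing else in the molecules; no member has more than 10 non-hydrogen atoms. The two molecules on the left are propene and formamidine. In propene, C4 bears the methyl group and one hydrogen and is double-bonded to C9, the methylene end. In formamidine, C6 bears H6 and stands between two nitrogens: N2, the nitrogen of the amino group, which bears H2 and one further hydrogen, and an imine nitrogen, which bears one hydrogen. C6-H6 breaks and C4-H6 forms, which takes the hydrogen on the central carbon of formamidine to the methyl-bearing alkene carbon. N2-H2 breaks and C9-H2 forms, which takes one hydrogen of the amino group to the methylene end. C4-C9 drops to a single bond, and N2-C6 rises to a double bond. At the saddle point the reacting atoms form a ring of six atoms: C4, H6, C6, N2, H2 and C9. The products are propane, with its new bonds C4-H6 and C9-H2, and carbodiimide, in which C6 now bears two double bonds to nitrogen and N2 bears one hydrogen. The geometries come from B3LYP-D3(BJ)/def2-SVP; the barriers, electronic energies in the gas phase, count from the separated molecules. This step's barrier is 50.2 kcal/mol at B3LYP/def2-SVP and 45.9 kcal/mol at B3LYP-D3(BJ)/def2-SVP: it moves by -4.3 kcal/mol. Eight of ten of the 62 steps of its class computed alike show a move between -6.9 kcal/mol and -4.6 kcal/mol, with a median of -5.6 kcal/mol: this step lies over the upper end of that span. A next step of this class computed alike: its barrier at B3LYP/def2-SVP plus the class's median, give or take 1.3 kcal/mol, is what to expect at B3LYP-D3(BJ)/def2-SVP: it held in eight of ten or more of these steps. With nothing added this step's barriers at B3LYP/def2-SVP and at B3LYP-D3(BJ)/def2-SVP lie 4.3 kcal/mol apart; once the median is added the distance is 1.3 kcal/mol (the sum: 44.6 kcal/mol): within the allowance; that allowance is the span's longer side from the median: a step can lie beyond the end nearer the median and within the allowance. This step is one of the 62 steps counted.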